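Student: How high is the barrier of this step, and how far does that number differ from one level of theory to another?

Tutor: Let us take it patiently, beginning with the groups around the reacting atoms in `CO[c:2]1[cH:9][cH:5]o[cH:4]1.CCC(=O)/[CH:3]=[CH:6]\C>>CCC(=O)[C@H:3]1[C@H:4]2O[C@H:5]([CH:9]=[C:2]2OC)[C@H:6]1C`. In the five-membered ring on the left, C4 and C5 are both bonded to the ring oxygen. C4 is also bonded to C2, which carries the methoxy group, and C5 is bonded to C9, which carries only hydrogen. In the open-chain partner, C3 carries the propanoyl group and C6 carries a methyl group. Now compare the two sides of the arrow. C5-C6 forms and C4-C3 forms. C6-C3 drops to a single bond, C5-C9 and C2-C4 each drop to a single bond, and C9-C2 rises to a double bond.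

The step drawn here, read from left to right, is a Diels-Alder reaction.

The saddle point and the minima on both sides were optimised at B3LYP-D3(BJ)/def2-SVP, and the optimised saddle point has its reacting atoms in a ring of six atoms, with an exo shape for the propanoyl group as reference group. Every other level here is a single point on those geometries. So two questions are open. How high does the saddle point stand, and where does the product lie? And how far apart are the answers from level to level?

Unless something else is named, barriers are counted from the separated molecules and given in electronic energy, in the gas phase, at B3LYP-D3(BJ)/def2-SVP. The geometry's own level gives the step a barrier of 16.7 kcal/mol at B3LYP-D3(BJ)/def2-SVP in the gas phase, in electronic energy, above the separated molecules. For the product, the calculation arrives at a -12.0 kcal/mol reaction energy at B3LYP-D3(BJ)/def2-SVP in the gas phase, in electronic energy, between the separate, relaxed molecules of the two sides.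

The next single point changes the basis set alone. Here the step has a barrier of 15.7 kcal/mol at B3LYP-D3(BJ)/6-31G(d)//B3LYP-D3(BJ)/def2-SVP in the gas phase, in electronic energy, above the separated molecules. The product side comes out with a -14.0 kcal/mol reaction energy at B3LYP-D3(BJ)/6-31G(d)//B3LYP-D3(BJ)/def2-SVP in the gas phase, in electronic energy, between the separate, relaxed molecules of the two sides.

Now a different functional enters, along with a different basis set. This single point yields a barrier of 17.8 kcal/mol at M06-2X/6-311+G(d,p)//B3LYP-D3(BJ)/def2-SVP in the gas phase, in electronic energy, above the separated molecules. For the product it yields a -17.5 kcal/mol reaction energy at M06-2X/6-311+G(d,p)//B3LYP-D3(BJ)/def2-SVP in the gas phase, in electronic energy, between the separate, relaxed molecules of the two sides. What is the shift? With B3LYP-D3(BJ)/def2-SVP as the reference, M06-2X/6-311+G(d,p)//B3LYP-D3(BJ)/def2-SVP gives a barrier, counted from the separated molecules, that is 1.1 kcal/mol higher, in electronic energy in the gas phase.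

The last single point returns to the basis set of the geometry's own level, with another functional. The step then has a barrier of 18.6 kcal/mol at ωB97X-D/def2-SVP//B3LYP-D3(BJ)/def2-SVP in the gas phase, in electronic energy, above the separated molecules. The product side has a -18.8 kcal/mol reaction energy at ωB97X-D/def2-SVP//B3LYP-D3(BJ)/def2-SVP in the gas phase, in electronic energy, between the separate, relaxed molecules of the two sides. And the shift here? With B3LYP-D3(BJ)/def2-SVP as the reference, ωB97X-D/def2-SVP//B3LYP-D3(BJ)/def2-SVP gives a barrier, counted from the separated molecules, that is 1.9 kcal/mol higher, in electronic energy in the gas phase.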